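Question: what is the barrier of the step `CO[C@@H:6]1[C:8](=O)[CH:1]=[C:3]1C1CC1>>CO/[CH:6]=[C:3](/C1CC1)[CH:1]=[C:8]=O`, and which number does that word stand for?

The ring bond C8-C6 breaks, C8-C1 rises to a double bond, C3-C6 rises to a double bond, and C1-C3 drops to a single bond. One bond breaks and none forms; the other three only change their order. The reactant carries a methoxy group on C6 and a cyclopropyl group on C3. Its four-membered ring is gone in the product, where C8 stands between C1 and the oxygen in a chain of two double bonds. The step drawn here, read from left to right, is an electrocyclic ring opening of a cyclobutenone to a vinylketene.

Three things stay open. How high does the saddle point lie above the reactant? What happens to that figure as the bare electronic energy gives way to the other kinds of energy? And from which minimum does the count start?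

Answering needs a convention: energies are given in electronic energy at ωB97M-V/def2-TZVP//B3LYP-D3(BJ)/def2-SVP in the gas phase, unless something else is named, and a barrier is counted from the reactant at its lowest located minimum. On that footing the calculation gives a barrier of 37.0 kcal/mol in electronic energy above the reactant at its lowest located minimum at ωB97M-V/def2-TZVP//B3LYP-D3(BJ)/def2-SVP in the gas phase.

With zero-point energy included, the saddle point stands at a barrier of 35.0 kcal/mol in electronic energy with zero-point energy above the reactant at its lowest located minimum at ωB97M-V/def2-TZVP//B3LYP-D3(BJ)/def2-SVP in the gas phase. The next kind of energy is enthalpy, which comes out as a barrier of 35.0 kcal/mol in enthalpy above the reactant at its lowest located minimum at ωB97M-V/def2-TZVP//B3LYP-D3(BJ)/def2-SVP in the gas phase. Passing on to free energy, the harmonic treatment of the vibrations yields a barrier of 35.2 kcal/mol in free energy (harmonic, 1 atm) above the reactant at its lowest located minimum at ωB97M-V/def2-TZVP//B3LYP-D3(BJ)/def2-SVP in the gas phase. The treatment of the low modes after Grimme places the saddle point at a barrier of 35.1 kcal/mol in free energy (low modes after Grimme, 1 atm) above the reactant at its lowest located minimum at ωB97M-V/def2-TZVP//B3LYP-D3(BJ)/def2-SVP in the gas phase. Seen as a shift, going from electronic energy to free energy (low modes after Grimme, 1 atm) at B3LYP-D3(BJ)/def2-SVP in the gas phase lowers the barrier, counted from the reactant at its lowest located minimum, by 1.9 kcal/mol.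

A standard state names the reference pressure or concentration to which each species is referred when a free energy is quoted, a dissolved species being referred to a fixed concentration. Changing to the concentration standard state, the harmonic treatment gives a barrier of 35.2 kcal/mol in free energy (harmonic, 1 M) above the reactant at its lowest located minimum at ωB97M-V/def2-TZVP//B3LYP-D3(BJ)/def2-SVP in the gas phase. The treatment after Grimme then gives a barrier of 35.1 kcal/mol in free energy (low modes after Grimme, 1 M) above the reactant at its lowest located minimum at ωB97M-V/def2-TZVP//B3LYP-D3(BJ)/def2-SVP in the gas phase.

That leaves the starting point of the count. Every figure so far shares the zero named in the convention. The path through the saddle point has a reactant end too, and that end is a starting point of its own. Taken from there, the climb comes out as a barrier of 35.0 kcal/mol in electronic energy above the minimum at the reactant end of the path at ωB97M-V/def2-TZVP//B3LYP-D3(BJ)/def2-SVP in the gas phase.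

Where does the step lead? The opening has a -3.2 kcal/mol reaction energy in electronic energy between the minima at the two ends of the path at ωB97M-V/def2-TZVP//B3LYP-D3(BJ)/def2-SVP in the gas phase. The same opening shows a -7.0 kcal/mol reaction energy in electronic energy between the minima at the two ends of the path at B3LYP-D3(BJ)/def2-SVP in the gas phase.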